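Let us put the step on the board and read it from the left: `CCC[NH2+:8][C@@:10](OC)(c1cccc(-n2nc(-c3ccccc3)c(C)c2-c2ccccc2)n1)[O-:6].c1cc[nH:9][c:2](=[O:7])c1>>CCC[NH:8][C@@:10](OC)(c1cccc(-n2nc(-c3ccccc3)c(C)c2-c2ccccc2)n1)[OH:6].c1cc[n:9][c:2]([OH:7])c1`.

At first sight the forecaster pictured the pyridone as a two-handed relay. It reasoned that a cyclic array of the two molecules would keep the geometry comfortable. The forecaster judged that the separated charges of the substrate would make it very high in energy in the gas phase. The forecaster argued that the alkoxide at O6 would be a far stronger base than anything else present, and it reasoned that the ammonium on the neighbouring atom would be a strong acid. The forecaster concluded that the step should be strongly downhill. The forecaster reasoned that the barrier would come mainly from reorganising the cyclic array and from the pyridone giving up its amide character. The forecaster reasoned that so large a driving force would make the transition state early with respect to H8. It expected N8-H8 to be stretched only modestly beyond its normal length, and it expected the forming H8-O7 contact to stay long.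

Now we read the structures themselves. The substrate carries a formal plus charge on N8 and a formal minus charge on O6, and both atoms are bonded to C10. In the pyridone, H9 stands on N9 and O7 is doubly bonded to C2. In the products, O6 bears the former H9 and O7 bears the former H8, so two bonds form, O6-H9 and H8-O7, and two break, N8-H8 and N9-H9.

What happens here is a proton relay via 2-pyridone that turns a zwitterionic tetrahedral adduct into the neutral one.

Now we turn to the calculation.

A neural network potential named OrbMol v2 provided both geometries and energies.

The measure is gas-phase electronic energy, from the path's first minimum; in that minimum the molecules form a single complex.

For the energy of the whole step we write down a reaction energy that comes to -2.1 kcal/mol from one end of the path to the other, the products lying together as one complex. At this level, and measured from complex to complex, the step is less downhill than the forecaster expected. The height of the step comes out as a barrier of 5.1 kcal/mol. The blind guess of 2.5 kcal/mol for the barrier lay 2.6 kcal/mol too low. A single conformer and arrangement of the partners was followed, and a lower one may exist.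

Next comes the geometry. For the two bonds that break we write down N8-H8 measuring 1.04 Å in the path's first minimum and N9-H9 measuring 1.04 Å at the path's start. Beside them we draw the product side, with O6-H9 of length 0.99 Å at the path's product end and H8-O7 measuring 1.00 Å at the end of the path. Around H9 the picture between them has an N9-H9 separation of 1.36 Å in the transition state and O6-H9 measuring 1.15 Å at the transition state.

The Wiberg bond orders were computed with GFN2-xTB. For H9 we note an O6-H9 bond order of 0.52 at the saddle point and an N9-H9 bond order of 0.35. Around H8 we note an N8-H8 bond order of 0.69 and an H8-O7 bond order of 0.19. The two bonds between heavy atoms carry a C10-O6 bond order of 1.11 and an O7-C2 bond order of 1.38.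

We come back to lengths now, and to the ammonium nitrogen. N8-H8 in the transition state, 1.10 Å, is shorter than N9-H9, 1.36 Å. The blind guess of 1.15 Å for N8-H8 at the saddle point turned out 0.05 Å too long.

That leaves the contact on the pyridone side. H8-O7 in the transition structure, 1.49 Å, is longer than O6-H9, 1.15 Å. The blind guess of 1.45 Å for H8-O7 in the transition structure proved 0.04 Å too short. The potential was trained to match ωB97M-V with def2-TZVPD. One shift fitted to DFT on steps of this kind lowered the energy of the saddle point by three tenths of a kcal/mol. Zero-point energy is left out of the electronic energies, and a hydrogen moves in this step.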